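Bonds to make and break, read off the drawing `CC[N+:3](=[CH2:7])[O-:8].Clc1cccc([C:6]#[N:1])c1>>CC[N:3]1[CH2:7][N:1]=[C:6](c2cccc(Cl)c2)[O:8]1`: C7-N1 is a new bond, and O8-C6 is a new bond. Two bonds form. Nothing is drawn as breaking outright. C7-N3 drops to a single bond, and the triple bond N1-C6 becomes a double bond. N3 keeps its ethyl group and stays joined to O8. The formal charges on N3 and O8 are gone from the right-hand side. C6 still carries the chlorinated benzene ring, and C7 is a methylene end. I follow the ring around: N3, C7, N1, C6, O8, back to N3. That makes five atoms, so a five-membered ring closes.

As drawn, from left to right, this step is a 1,3-dipolar cycloaddition of a nitrone to a nitrile.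

At the saddle point the reacting atoms form a ring of five atoms. I now have three questions. How high is this saddle point? From where do I count? How far does the answer move with the method?

I fix the convention now: energies are given in electronic energy at ωB97M-V/def2-TZVP//B3LYP-D3(BJ)/def2-SVP in the gas phase, unless something else is named, and a barrier is counted from the separated molecules. On that footing, the calculation gives the step an 11.3 kcal/mol barrier in electronic energy above the separated molecules at ωB97M-V/def2-TZVP//B3LYP-D3(BJ)/def2-SVP in the gas phase.

Now the starting point. The two partners also form a complex, a minimum at the reactant end of the path, and I take that as my second zero. The same saddle point then carries an 18.5 kcal/mol barrier in electronic energy above the complex of the two partners at ωB97M-V/def2-TZVP//B3LYP-D3(BJ)/def2-SVP in the gas phase.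

How far apart do the two zeros lie at the level of the geometries? Counted from the complex of the two partners the barrier in electronic energy at B3LYP-D3(BJ)/def2-SVP in the gas phase is 10.5 kcal/mol higher than counted from the separated molecules. Keep basis-set superposition in mind: with a double-zeta basis, partners that sit close use each other's basis functions, so the complex and the saddle point both come out a few kcal/mol too low relative to the separated molecules.

That settles my zero, so I turn to the method. I leave the atoms where they are and change only the energy calculation. Keeping the structures of the saddle point and of the minima on both sides as B3LYP-D3(BJ)/def2-SVP gave them, the barrier in electronic energy above the separated molecules in the gas phase is 7.4 kcal/mol at B3LYP-D3(BJ)/def2-SVP, 6.7 kcal/mol at B3LYP-D3(BJ)/6-31G(d), 12.7 kcal/mol at ωB97X-D/6-311+G(d,p), 9.2 kcal/mol at ωB97X-D/def2-SVP and 11.3 kcal/mol at ωB97M-V/def2-TZVP.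

I take the shifts one by one, each against the level of the geometries. Keeping the functional, going from B3LYP-D3(BJ)/def2-SVP to B3LYP-D3(BJ)/6-31G(d)//B3LYP-D3(BJ)/def2-SVP, in electronic energy in the gas phase, moves the barrier, counted from the separated molecules, by 0.7 kcal/mol, which counts as about the same. Changing the functional alone, going from B3LYP-D3(BJ)/def2-SVP to ωB97X-D/def2-SVP//B3LYP-D3(BJ)/def2-SVP, in electronic energy in the gas phase, raises the barrier, counted from the separated molecules, by 1.8 kcal/mol. Changing functional and basis, going from B3LYP-D3(BJ)/def2-SVP to ωB97X-D/6-311+G(d,p)//B3LYP-D3(BJ)/def2-SVP, in electronic energy in the gas phase, raises the barrier, counted from the separated molecules, by 5.3 kcal/mol.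

Where does the step lead? It leads to the closed ring `CCN1CN=C(c2cccc(Cl)c2)O1`. I write down a reaction energy in electronic energy between the minima at the two ends of the path at B3LYP-D3(BJ)/def2-SVP in the gas phase that comes to -18.6 kcal/mol. I also write down a reaction energy in electronic energy between the minima at the two ends of the path at ωB97M-V/def2-TZVP//B3LYP-D3(BJ)/def2-SVP in the gas phase that comes to -22.4 kcal/mol.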